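`Br[C:7]1=[CH:9][C@H:6]2O[C@@H:2]1[CH:1]=[CH:4]2`

Bromine sits on C7, and it is the one substituent on the carbon skeleton besides hydrogens. C7 has a double bond to C9 and a single bond to the bridgehead C2, while C9 is bonded to the other bridgehead, C6. The oxygen links C2 and C6 directly, so each bridgehead carries the oxygen and one hydrogen. The third link between the bridgeheads is the unsubstituted alkene: C2 to C1, C1 double to C4, C4 to C6. Note the asymmetry: the bromine-bearing alkene carbon stands next to C2, and the hydrogen-bearing C9 stands next to C6. Counting rings as drawn, there is a six-membered carbon ring, C2, C1, C4, C6, C9, C7, and two five-membered rings that each contain the oxygen.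

The step as written is `Br[C:7]1=[CH:9][C@H:6]2O[C@@H:2]1[CH:1]=[CH:4]2>>Br[c:7]1[cH:9][cH:6]o[cH:2]1.[CH:4]#[CH:1]`. Compare the two sides atom by atom. The two-carbon unit C1 and C4 leaves as `[CH:4]#[CH:1]`, and what stays behind is the five-membered ring `Br[c:7]1[cH:9][cH:6]o[cH:2]1`, made of the oxygen, C2, C7, C9 and C6. Two bonds break, C6-C4 and C2-C1, and no new bond forms between atoms that were apart. The rest is bookkeeping in bonds that stay: C1-C4 rises to a triple bond, C6-C9 and C7-C2 each rise to a double bond, and C9-C7 drops to a single bond. Read backward, this is the two-carbon unit adding across C2 and C6 of the five-membered ring. Bromine stays on C7 and the oxygen stays in the ring, and neither of them has a bond that changes in this step.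

Each number in a solvent rests on single points at the gas-phase geometries, in electronic energy at B3LYP-D3(BJ)/def2-SVP, and is set against the gas phase; the barrier is counted from the minimum at the reactant end of the path; up to 0.5 kcal/mol counts as about the same. For the loss of the two-carbon unit from the bicycle, the calculation finds a barrier of 37.3 kcal/mol in the gas phase. In acetonitrile the conductor-like model leaves the barrier unchanged to the tenth of a kcal/mol and SMD raises it by 1.2 kcal/mol: the first counts as about the same as in the gas phase. In toluene the conductor-like model leaves the barrier unchanged to the tenth of a kcal/mol and SMD raises it by 1.6 kcal/mol: the first counts as about the same as in the gas phase. Acetonitrile and toluene leave the barrier about where the other does, 0.0 kcal/mol apart, both in the conductor-like model. Charges are IAO charges. The labelled atoms are, as drawn, the carbons C1, C2, C4, C6, C7 and C9, with C2 and C6 the bridgeheads and the others alkene carbons; at them C6-C4 and C2-C1 break, C6-C9 and C7-C2 each rise to a double bond, C1-C4 rises to a triple bond and C9-C7 drops to a single bond. Signs aside, the labelled atoms bear about as much charge at the transition state as at the reactant end of the path. Take 100 steps computed alike whose labelled atoms bear about as much charge, signs aside, at the transition state: acetonitrile in the conductor-like model lowers the barrier in 51 of them, leaves it about the same in 33 and raises it in 16; this step is among the 33 with about the same barrier; in SMD acetonitrile raises this step's barrier.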